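`CC(=O)[C:7]1=[CH:1][C@H:3](c2ccccc2)[S:9](=O)(=O)[CH2:2]1>>CC(=O)[C:7](/[CH:1]=[CH:3]/c1ccccc1)=[CH2:2].O=[S:9]=O`

`N#CC[C:7]1=[CH:1][C@H:3](c2ccccc2)[S:9](=O)(=O)[CH2:2]1>>N#CC[C:7](/[CH:1]=[CH:3]/c1ccccc1)=[CH2:2].O=[S:9]=O`

As drawn, from left to right, either reaction is a cheletropic loss of sulfur dioxide from a 3-sulfolene to a diene.

One change between the two structures: the group on C7. The acetyl member has an acetyl group there, its carbonyl carbon bonded straight to C7; the cyanomethyl member has a cyanomethyl group, with a methylene carbon between C7 and the cyano group. The rest of the two drawings is the same.

Each reactant is a five-membered ring of four carbons and one sulfur, and the sulfur carries two oxygens. Going round the ring in both members: S9 is bonded to C3, which bears the phenyl group and one hydrogen; C3 to C1, a ring carbon with one hydrogen; C1 by a double bond to C7; C7 to C2, a methylene; C2 back to S9.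

What happens, the same for both: C3-S9 and C2-S9 break, so S9 leaves the ring. C3-C1 rises to a double bond, C7-C2 rises to a double bond, and C1-C7 drops to a single bond. Where the changed group sits: C7 holds neither breaking bond, but it is next to C2, which loses S9, and C1-C7 and C7-C2 both end at C7.

Products: S9 departs with its two oxygens as sulfur dioxide. The four carbons C2, C7, C1 and C3 stay behind as an open diene, with the phenyl group on C3, a methylene end at C2, and the acetyl or cyanomethyl group still on C7.

The two barriers have the same kind of zero: the reactant at its lowest located minimum; which barrier is the lower is said only for gaps over 1.0 kcal/mol; all barriers here are electronic energies from one level, B3LYP-D3(BJ)/def2-SVP; the geometries come from the gas phase for both media. The barriers in the gas phase are 14.1 kcal/mol for the acetyl member and 15.5 kcal/mol for the cyanomethyl member: the acetyl member has the lower barrier, by 1.4 kcal/mol. The acetyl member comes to a barrier of 14.8 kcal/mol in a conductor-like polarizable continuum model of toluene, the cyanomethyl member to one of 16.0 kcal/mol: the two lie 1.2 kcal/mol apart, and the acetyl member has the lower barrier. Set against the gas phase, the conductor-like model of toluene moves the acetyl member's barrier by +0.7 kcal/mol and the cyanomethyl member's by +0.5 kcal/mol; the cyanomethyl member's barrier less the acetyl member's makes a gap of +1.4 kcal/mol before the change and of +1.2 kcal/mol after, a move of 0.2 kcal/mol. Across 397 counted pairs of 293 reactions in this class, barriers move by 0.6 kcal/mol in the median, gaps by 0.4 kcal/mol, each taken without its sign; in eight of ten pairs the gap moves by 0.8 kcal/mol at most; 225 of the pairs have a gap that is called in the gas phase: in the conductor-like model of toluene the order is kept in 197 of these, turned round in none and too close to call in 28; this pair is among those counted. For a further pair of this class, the gap in the conductor-like model of toluene is usually found within 0.8 kcal/mol of the gap in the gas phase; against a gap's 0.4 kcal/mol, a barrier's own median move is 0.6 kcal/mol: more, but not twice as much; these numbers are on the change of medium alone, not on how true the continuum model is. This pair's own move of the gap, 0.2 kcal/mol, lies within the 0.8 kcal/mol that covers eight cases of ten; the acetyl member has the lower barrier in the gas phase and in the conductor-like model of toluene alike: the order holds.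

How often such an estimate holds was counted on some computed cases of the class; for further cases it may hold less often.

B3LYP-D3(BJ)/def2-SVP puts the gas-phase barriers too low: on the same geometries ωB97M-V/def2-TZVP gives 28.0 kcal/mol for the acetyl member and 29.1 kcal/mol for the cyanomethyl member.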